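Which atoms change partners in this step, and what margin do I keep on a further step like it?

Start with the groups on the reacting atoms. In `Fc1cccc([CH2:8][OH:9])c1`, C8 carries the oxygen O9, the hydrogen H8, one other hydrogen and a benzene ring with fluorine meta to C8, and O9 carries H9. In `C[N:2]=[CH2:5]`, N2 bears a methyl group and is double-bonded to C5, a methylene end with two hydrogens. On the right of the arrow stand `Fc1cccc([CH:8]=[O:9])c1` and `C[NH:2][CH3:5]`.

The step drawn here, read from left to right, is an uncatalysed transfer of two hydrogens from an alcohol to an imine.

The alcohol becomes an aromatic aldehyde, and the imine becomes dimethylamine. H8 passes from C8 to C5: H8-C5 is a new bond, and H8-C8 is lost. H9 passes from O9 to N2: H9-N2 is a new bond, and O9-H9 is lost. C8-O9 rises to a double bond. C5-N2 drops to a single bond. On the product side, C8 is the aldehyde carbon with a single hydrogen, and O9 carries no hydrogen. C5 is a methyl carbon with the former H8 among its three hydrogens, and N2, bonded to C5 and to the methyl group it bore from the start, carries H9.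

The energies are electronic, in the gas phase; a reaction energy is the difference between the separate, relaxed molecules of the two sides; one set of geometries, optimised at B3LYP-D3(BJ)/def2-SVP, serves both levels. This step's reaction energy reads -12.4 kcal/mol at B3LYP-D3(BJ)/def2-SVP and -9.6 kcal/mol at ωB97M-V/def2-TZVP; that is a shift of +2.8 kcal/mol. Among the 168 steps counted for this class, the shift has its median at +1.7 kcal/mol; +0.2 kcal/mol to +2.8 kcal/mol holds eight of ten; among those counted, this step lies at the upper end of that span. For a further step in this class, the reaction energy at ωB97M-V/def2-TZVP is estimated as the one at B3LYP-D3(BJ)/def2-SVP plus 1.7 kcal/mol; 1.5 kcal/mol is the margin, that span's farthest reach from its median; the margin tells how well the one level can stand in for the other in this class, not how accurate either is. On this step: -12.4 kcal/mol plus 1.7 kcal/mol gives -10.7 kcal/mol, where ωB97M-V/def2-TZVP gives -9.6 kcal/mol, 1.1 kcal/mol away, inside the margin.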